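The ylide `C/[N+:9]([CH2-:4])=[CH:6]\C` has three atoms in its reacting chain. N9 carries a methyl group and stands between the two carbon ends. C4 is a bare methylene end, and C6 carries one methyl group and one hydrogen. The alkyne `c1ccc(C[C:1]#[CH:2])nc1` has two unlike ends as well: C1 bears the pyridylmethyl group and C2 bears only hydrogen. Each partner brings one substituted carbon and one unsubstituted carbon to the reaction.

Which ways can the two partners meet? There are two orientations, and each closes a five-membered ring. Each path takes its name from the alkyne carbon that meets C6, the substituted carbon of the ylide. In the substituted carbon at unsubstituted carbon path, drawn as `C/[N+:9]([CH2-:4])=[CH:6]\C.c1ccc(C[C:1]#[CH:2])nc1>>C[N:9]1[CH2:4][C:1](Cc2ccccn2)=[CH:2][C@@H:6]1C`, C6-C2 forms and C4-C1 forms, and the product is `C[C@H]1C=C(Cc2ccccn2)CN1C`. In the substituted carbon at substituted carbon path, drawn as `C/[N+:9]([CH2-:4])=[CH:6]\C.c1ccc(C[C:1]#[CH:2])nc1>>C[N:9]1[CH2:4][CH:2]=[C:1](Cc2ccccn2)[C@@H:6]1C`, C6-C1 forms and C4-C2 forms, and the product is `C[C@H:6]1[C:1](Cc2ccccn2)=[CH:2][CH2:4][N:9]1C`. C6-N9 drops to a single bond in both products, and C1 and C2 stay joined by a double bond in the ring.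

Which orientation should have the lower barrier? From the structures one would expect two effects to count. The forecaster reasoned that the substituted carbon at substituted carbon path would bring two substituted centres together at one forming bond. It thought that the rival path would split the substituents between the two forming bonds. The forecaster argued, probably mistakenly, that the methyl group would make C6 the more nucleophilic end of the ylide, a role that more likely falls to the unsubstituted C4. It reasoned that the side chain on C1 would push the largest accepting amplitude onto C2. On that reasoning, joining C6 to C2 should give the best overlap. The forecaster judged that both effects pointed the same way. The forecaster expected that the substituted carbon at unsubstituted carbon path would have the lower barrier.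

What follows is electronic energy at ωB97M-V/def2-TZVP on geometries from B3LYP-D3(BJ)/def2-SVP in the gas phase, with each barrier counted from the separated molecules, wherever nothing else is named. On the barriers, the blind forecast that the substituted carbon at unsubstituted carbon path would have the lower barrier does not hold: the barrier in electronic energy above the separated molecules at ωB97M-V/def2-TZVP//B3LYP-D3(BJ)/def2-SVP in the gas phase on the substituted carbon at substituted carbon path, -2.8 kcal/mol, and that on the substituted carbon at unsubstituted carbon path, -1.8 kcal/mol, are about the same.

How far has each path come at its transition state? Both saddle points have a ring of five reacting atoms. Bond orders are Wiberg bond orders in the IAO basis, at B3LYP-D3(BJ)/def2-SVP.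

Take the path that joins C6 to C2. Its saddle point shows lengths of 2.55 Å for C6-C2 and 2.57 Å for C4-C1 at the transition state of the substituted carbon at unsubstituted carbon path. In the calculation, on average the two forming bonds stand at 16% of their change in bond order. At the transition state of the substituted carbon at unsubstituted carbon path, C4-C1 and C6-C2 are about equally far along, with a synchronicity of 1.00 at the transition state of the substituted carbon at unsubstituted carbon path.

Now the path that joins C6 to C1. Here C4-C2 at the transition state of the substituted carbon at substituted carbon path, 2.53 Å, is shorter than C6-C1, 2.59 Å. Computed bond orders add that on average the two forming bonds stand at 18% of their change in bond order at the transition state of the substituted carbon at substituted carbon path. C4-C2 and C6-C1 are about equally far along at the transition state of the substituted carbon at substituted carbon path, with a synchronicity of 0.93 at the transition state of the substituted carbon at substituted carbon path.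

What separates the two barriers? The barrier in electronic energy above the separated molecules at ωB97M-V/def2-TZVP//B3LYP-D3(BJ)/def2-SVP in the gas phase of the substituted carbon at unsubstituted carbon path and that of the substituted carbon at substituted carbon path lie 0.9 kcal/mol apart, which counts as about the same. The substituted carbon at substituted carbon path and the substituted carbon at unsubstituted carbon path lie too close to name a winner.

And the two products, both five-membered rings? In the calculation, the reaction energy in electronic energy between the separate, relaxed molecules of the two sides at ωB97M-V/def2-TZVP//B3LYP-D3(BJ)/def2-SVP in the gas phase on the substituted carbon at substituted carbon path, -92.4 kcal/mol, and that on the substituted carbon at unsubstituted carbon path, -92.2 kcal/mol, are about the same.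

What sets the two saddle points apart? For the progress of the forming bonds, the mean share of their change in bond order that the two forming bonds have made at the transition state of the substituted carbon at substituted carbon path, 18%, and that at the transition state of the substituted carbon at unsubstituted carbon path, 16%, are about the same. The transition state is early in both paths. On the balance between the two forming bonds, the synchronicity at the transition state of the substituted carbon at unsubstituted carbon path, 1.00, is larger than that at the transition state of the substituted carbon at substituted carbon path, 0.93.

The last question is how the barriers look at the level of the geometries. There, the barrier in electronic energy above the separated molecules at B3LYP-D3(BJ)/def2-SVP in the gas phase on the substituted carbon at substituted carbon path, -5.3 kcal/mol, is lower than that on the substituted carbon at unsubstituted carbon path, -4.1 kcal/mol.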